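The bonds to be made and broken are read by their atom labels from the reaction as drawn: `[BH3-:9][NH3+:6].COC/[N:3]=[CH:7]/c1ccccc1>>[BH2:9][NH2:6].COC[NH:3][CH2:7]c1ccccc1`. The step drawn here, read from left to right, is a transfer of two hydrogens from an amine borane to an imine. Two bonds must break, H6-N6 and B9-H9, and two must form, H6-N3 and H9-C7.

The amine borane on the left consists of boron B9 and nitrogen N6, joined by a single bond. B9 carries three hydrogens, among them H9, and a formal negative charge. N6 carries three hydrogens, among them H6, and a formal positive charge, so the molecule is neutral overall as drawn. The imine, also neutral, has its double bond between N3 and C7. N3 bears a methoxymethyl group, in which a methylene carbon links N3 to the oxygen of a methoxy unit, and N3 has no hydrogen. C7 bears one hydrogen and a phenyl ring.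

Each molecule brings a bonded pair of reacting atoms: N6 and B9 in the amine borane, N3 and C7 in the imine. H6 stands on nitrogen at both ends of the arrow, on N6 at the left and on N3 at the right. H9 stands on boron at the left, on B9, and on carbon at the right, on C7. C7-N3 drops to a single bond. B9-N6 is drawn as a single bond on both sides of the arrow. The oxygen of the methoxymethyl group and the phenyl ring carry none of the bonds that change.

New on the right are the bonds to the two transferred hydrogens: N3 now bears the former H6, and C7 bears the former H9 beside its original hydrogen and the phenyl ring. B9 and N6 each bear two hydrogens and formal charges of zero.

In this class two molecules meet at the saddle point; level, geometries and harmonic frequencies: B3LYP-D3(BJ)/def2-SVP; ideal gases, 298.15 K, 1 atm each; barriers count from the separated molecules. From electronic to Gibbs free energy a barrier adds three changes: zero-point energy, thermal enthalpy, and entropy times minus the temperature. In electronic energy 5.9 kcal/mol, in free energy 15.1 kcal/mol: this reaction's correction comes to +9.2 kcal/mol. Two molecules become one unit at the saddle point, so free motion turns into vibration: the entropy term alone comes to +11.8 kcal/mol. In the 51 reactions counted for this class the median correction is +10.0 kcal/mol, four in five from +9.1 kcal/mol to +11.7 kcal/mol; here it lies inside that range. Among these reactions a correction of +10.0 kcal/mol brought the electronic barrier to the one in free energy, within a margin of 1.7 kcal/mol, in at least four cases in five. For this reaction the sum is 15.9 kcal/mol, the computed barrier 15.1 kcal/mol: a gap of 0.8 kcal/mol, inside the margin. On the same geometries the more reliable ωB97M-V/def2-TZVP gives this step an electronic barrier of 13.1 kcal/mol.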